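`C[C:6]1=[CH:4][C@@H:7](Cc2ccccc2)[O:2]1`

Which bonds have to be made and broken among O2, C4, C6 and C7? Read them off the step as drawn: `C[C:6]1=[CH:4][C@@H:7](Cc2ccccc2)[O:2]1>>C[C:6](/[CH:4]=[CH:7]/Cc1ccccc1)=[O:2]`. As drawn, from left to right, this step is a four-electron ring opening of a 2H-oxete. On the left you have a four-membered ring of one oxygen and three carbons, with a carbon-carbon double bond inside it. On the right you have an open-chain ketone, its carbonyl group attached directly to a carbon-carbon double bond. What is gone on the product side? O2-C7 breaks, and the ring goes with it. How many bonds break? One, and you can check it from the labels: O2 is the ring oxygen, joined to C7 on the left and apart from C7 on the right. And what is new? Look for a pair of atoms that is joined on the right and apart on the left, and you find none. What you find are changed orders: O2-C6 rises to a double bond, which is the carbonyl group of the ketone. C4-C7 rises to a double bond as well. C6-C4 drops to a single bond. What sits at the reacting atoms? A methyl group sits on C6 and a benzyl group on C7. In the ring, C7 is a stereocentre; in the ketone, C7 is a doubly bonded carbon and the stereocentre is gone. Across C4-C7 the product is drawn trans, with the acetyl group and the benzyl group on opposite sides.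

Geometries, harmonic frequencies and energies are all computed at B3LYP-D3(BJ)/def2-SVP in the gas phase; both reaction energies are differences between the reactant and the product, each at its lowest located minimum, product side less reactant side; throughout this class one molecule becomes another; each species counts as an ideal gas at 1 atm, 298.15 K. In electronic energy the reaction energy is -26.6 kcal/mol, in free energy -28.3 kcal/mol: this step's correction comes to -1.7 kcal/mol. The entropy term alone comes to -1.4 kcal/mol: as many molecules leave as entered, and what changes is mostly vibration; zero-point energy and thermal enthalpy make up the other -0.3 kcal/mol of the correction. Class aside, over 14,077 computed steps in which one molecule becomes another, none larger than 26 non-hydrogen atoms, 0.0 kcal/mol is the median correction, and from -1.7 kcal/mol to +2.8 kcal/mol lie four in five; for a step whose class is not counted, that gives: the electronic reaction energy as it stands, margin 2.8 kcal/mol. Counting this class alone, 319 steps give a median correction of -1.3 kcal/mol, four in five between -2.0 kcal/mol and -0.7 kcal/mol; this step's own correction lies inside that range. The reaction energy in free energy of a further step of this class is estimated by its electronic reaction energy less 1.3 kcal/mol, the margin being 0.7 kcal/mol (how far that range reaches from its median); what the margin covers is the correction's spread, not the error of a reaction energy. On this step the coarser rule adds nothing: -26.6 kcal/mol against -28.3 kcal/mol computed, 1.7 kcal/mol apart, inside the coarser rule's margin of 2.8 kcal/mol. By the class's median, -26.6 kcal/mol less 1.3 kcal/mol, the estimate for this step is -27.9 kcal/mol: a gap of 0.4 kcal/mol to the computed -28.3 kcal/mol, inside the class's margin of 0.7 kcal/mol; of the two the class's rule lands nearer.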